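Bonds to make and break in `CCC[C:3](/[CH:2]=[C:1](/C)[O:5][C:7](C)=O)=[N:8]\C>>CCC/[C:3](=[CH:2]/[C:1](C)=[O:5])[N:8](C)[C:7](C)=O`: N8-C7 forms and O5-C7 breaks. That is the whole traffic of single bonds to C7. C7 keeps its methyl and its carbonyl oxygen and changes partner, from O5 to N8.

Around the chain, C3-C2 rises to a double bond and C1-O5 rises to a double bond, while N8-C3 drops to a single bond and C2-C1 drops to a single bond. O5 and N8 stand at the two ends of the chain O5, C1, C2, C3, N8. The propyl chain stays on C3, a methyl stays on C1 and a methyl stays on N8. On the right-hand side, N8 has three carbon neighbours: C3, C7 and that methyl. O5 ends up doubly bonded to C1.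

As drawn, from left to right, this step is a 1,5-shift of an acyl group from oxygen to nitrogen.

The saddle point and the minima on both sides were optimised at B3LYP-D3(BJ)/def2-SVP. Every other level in these notes is a single point on those geometries. Order for later reading: M06-2X/6-31G(d), then ωB97X-D/6-311+G(d,p), then ωB97X-D/def2-TZVP, one functional after another and one basis set after another.

What is open: how high is the barrier for moving the acyl group across? What does each single point give for it? How far does each of those numbers stand from the one at the geometry's own level? And what reaction energy goes with each?

The level is B3LYP-D3(BJ)/def2-SVP in the gas phase and the energies are given in electronic energy, unless something else is named; a barrier is counted from the reactant at its lowest located minimum.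

The starting number is a barrier of 5.9 kcal/mol in electronic energy above the reactant at its lowest located minimum at B3LYP-D3(BJ)/def2-SVP in the gas phase. The first single point gives a barrier of 7.8 kcal/mol in electronic energy above the reactant at its lowest located minimum at M06-2X/6-31G(d)//B3LYP-D3(BJ)/def2-SVP in the gas phase. Next in the order comes a barrier of 6.7 kcal/mol in electronic energy above the reactant at its lowest located minimum at ωB97X-D/6-311+G(d,p)//B3LYP-D3(BJ)/def2-SVP in the gas phase. The last single point gives a barrier of 7.4 kcal/mol in electronic energy above the reactant at its lowest located minimum at ωB97X-D/def2-TZVP//B3LYP-D3(BJ)/def2-SVP in the gas phase.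

Now the reaction energies, in the same order. The calculation starts with a -10.6 kcal/mol reaction energy in electronic energy between the separate, relaxed molecules of the two sides at B3LYP-D3(BJ)/def2-SVP in the gas phase. The first single point has a -8.8 kcal/mol reaction energy in electronic energy between the separate, relaxed molecules of the two sides at M06-2X/6-31G(d)//B3LYP-D3(BJ)/def2-SVP in the gas phase. Next comes a -12.2 kcal/mol reaction energy in electronic energy between the separate, relaxed molecules of the two sides at ωB97X-D/6-311+G(d,p)//B3LYP-D3(BJ)/def2-SVP in the gas phase. The last entry is a -11.0 kcal/mol reaction energy in electronic energy between the separate, relaxed molecules of the two sides at ωB97X-D/def2-TZVP//B3LYP-D3(BJ)/def2-SVP in the gas phase.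

Then the shifts of the barrier, level by level. For the first single point, set against B3LYP-D3(BJ)/def2-SVP, M06-2X/6-31G(d)//B3LYP-D3(BJ)/def2-SVP raises the barrier, counted from the reactant at its lowest located minimum, by 2.0 kcal/mol, both in electronic energy in the gas phase. Next in line, set against B3LYP-D3(BJ)/def2-SVP, ωB97X-D/6-311+G(d,p)//B3LYP-D3(BJ)/def2-SVP moves the barrier, counted from the reactant at its lowest located minimum, by 0.8 kcal/mol, which counts as about the same, both in electronic energy in the gas phase. And for the last one, set against B3LYP-D3(BJ)/def2-SVP, ωB97X-D/def2-TZVP//B3LYP-D3(BJ)/def2-SVP raises the barrier, counted from the reactant at its lowest located minimum, by 1.5 kcal/mol, both in electronic energy in the gas phase.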